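The forecaster reasoned that this step would be an internal redox swap, with two hydrogen atoms changing partners at once. I hold on to that thought and read the structures myself.

The reactant is `NC[CH:9](C[CH:4]=[O:3])[OH:1]`. The product is `NC[C:9](C[CH2:4][OH:3])=[O:1]`. C9 carries H9 and the hydroxyl oxygen O1, and O1 carries H1. The aldehyde is C4 with O3. One methylene group sits between C9 and C4. Four bonds must change partners. C9-H9 breaks. C4-H9 forms. O1-H1 breaks. O3-H1 forms. C9-O1 rises to a double bond. C4-O3 drops to a single bond. The reacting atoms C9, O1, H1, O3, C4 and H9 make a ring of six atoms at the saddle point.

Now the forecast, item by item. The forecaster thought that a ring of this size would let the two transfers couple. It reasoned that C9 would release H9 as its bond to oxygen turned toward a carbonyl, and that O3 would become basic enough to take H1. For the barrier, the forecaster argued that breaking a bond from carbon to hydrogen with no catalyst should be costly even in a ring. For H1, the forecaster pictured a proton held between the two oxygens with both distances stretched, and it expected H1 to stay closer to O1 than to O3. For the position of the saddle point, the forecaster reasoned that the two sides would differ only mildly in energy, and that the transfers would be alike in kind. It concluded that the transition state should be central.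

I commit to those four guesses and turn to the geometry. The calculation gives a saddle point with C4-H9 at 1.36 Å and O3-H1 at 1.45 Å and C9-H9 at 1.58 Å and O1-H1 at 1.08 Å at the transition state.

Next I ask how much bonding is left in each. For that I need a convention: bond orders are Wiberg bond orders in the IAO basis and charges are IAO charges, at B3LYP-D3(BJ)/def2-SVP on the data set's geometries. The calculation gives C9-H9 with a bond order of 0.33 at the transition state and C4-H9 with a bond order of 0.52. For the proton it gives O1-H1 with a bond order of 0.59 and O3-H1 with a bond order of 0.27. On the hydrogen at carbon: C9-H9 has made 65% of its change in bond order, and C4-H9 has made 55% of its change in bond order. On the proton: O1-H1 and O3-H1 are about equally far along at the transition state. Across all four, the four forming and breaking bonds have made 45% of their change in bond order on average at the transition state.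

Now I need energies. In what comes next, energies are given in electronic energy at B3LYP-D3/TZVP in the gas phase, unless something else is named, and a barrier is counted from the reactant as the data set optimised it on its own. The energies are the RGD1 data set's own, at B3LYP-D3/TZVP; the set assigned the saddle point to this reaction with a trained classifier and reports no path followed from it at a DFT level; bond orders and charges are ours, at B3LYP-D3(BJ)/def2-SVP on the data set's geometries.

How high is the climb? The calculation gives a 56.3 kcal/mol barrier in electronic energy at B3LYP-D3/TZVP in the gas phase (above the reactant as the data set optimised it on its own). Between the two sides it gives a reaction energy of -4.0 kcal/mol in electronic energy at B3LYP-D3/TZVP in the gas phase (between the molecules of the two sides, each as the data set optimised it on its own). For the way back it gives a reverse barrier of 60.3 kcal/mol in electronic energy at B3LYP-D3/TZVP in the gas phase (above the product as the data set optimised it on its own).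

I take the guesses one at a time. On the barrier: the blind forecast of 38.0 kcal/mol for the barrier in electronic energy at B3LYP-D3/TZVP in the gas phase (above the reactant as the data set optimised it on its own) came out 18.3 kcal/mol too low. On the bond that H1 gives up: the blind forecast of 1.20 Å for O1-H1 at the transition state came out 0.12 Å too long, which counts as a hit. On the bond that H1 makes: the forecast of 1.25 Å for O3-H1 came out 0.20 Å too short. On where the saddle point sits: the blind forecast that the transition state would be central holds: the transition state is central.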